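As drawn, in `Br[C:8]#[N+:4][O-:1].CC[CH:9]=[S:7]>>CC[C@H:9]1[O:1][N:4]=[C:8](Br)[S:7]1`, a bromine atom sits on C8 of one reactant, and an ethyl group and a hydrogen atom sit on C9 of the other. As drawn, from left to right, this step is a 1,3-dipolar cycloaddition of a nitrile oxide to a thiocarbonyl group. The reactant `[O-:1][N+:4]#[C:8]Br` is bromonitrile oxide, with a formal positive charge on N4 and a formal negative charge on O1. Its partner `CC[CH:9]=[S:7]` is propanethial, a thioaldehyde. The product `CC[C@H:9]1[O:1][N:4]=[C:8](Br)[S:7]1` is a single molecule built on a five-membered ring of O1, N4, C8, S7 and C9. Two bonds form: C8-S7 and O1-C9. No bond breaks outright. S7-C9 drops to a single bond, and C8-N4, a triple bond in the reactant as drawn, stands as a double bond in the product. The formal charges on N4 and O1 are absent from the product. C9 is a stereocentre in the product, drawn as one configuration. Each reaction energy is the difference between the separate, relaxed molecules of the two sides: what the product side has, less what the reactant side has; throughout this class two molecules become one; the geometries, the harmonic frequencies and the energies all come from one level, B3LYP-D3(BJ)/def2-SVP in the gas phase. This step's reaction energy: -48.4 kcal/mol in electronic energy, -45.2 kcal/mol with zero-point energy; the correction is +3.2 kcal/mol. The correction is a change in zero-point energy, the energy that every vibration keeps even at absolute zero: two molecules end as one, so free motion has turned into further vibrations, and the product side holds more zero-point energy. Leaving the class aside and counting all 22,029 computed steps in which two molecules become one, none larger than 28 non-hydrogen atoms, the median of the corrections is +4.5 kcal/mol and four in five fall between +3.4 kcal/mol and +5.6 kcal/mol; without a class to go by, the estimate is the electronic reaction energy plus 4.5 kcal/mol, give or take 1.1 kcal/mol. That count is mostly of cycloadditions, though, and a whole class of any kind can lie outside its margin. For the 71 steps counted in this class alone the correction has a median of +3.1 kcal/mol and spans +2.5 kcal/mol to +4.1 kcal/mol in four cases of five; this step's own correction lies inside that range. For a further step of the class: add 3.1 kcal/mol to its electronic reaction energy to obtain the one with zero-point energy; margin 1.0 kcal/mol (how far that range reaches from its median); such a margin covers the correction alone and says nothing of how accurate either reaction energy is. The coarser rule, worked on this step, gives -43.9 kcal/mol where the calculation has -45.2 kcal/mol: 1.3 kcal/mol apart, outside the coarser rule's margin of 1.1 kcal/mol. The class's rule yields -48.4 kcal/mol plus 3.1 kcal/mol, that is -45.3 kcal/mol, and leaves 0.1 kcal/mol to the computed -45.2 kcal/mol: inside the class's margin of 1.0 kcal/mol; of the two the class's rule lands nearer. With the geometries unchanged, a better level, ωB97M-V/def2-TZVP, gives this step an electronic reaction energy of -55.9 kcal/mol.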